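Student: When someone quotes "the barrier" of this cycloaddition, which number is meant?

Start with the two molecules as drawn. In `CC(=O)[C:4]#[N+:2][O-:7]` the carbon C4 carries an acetyl group and is joined through N2 to the oxide oxygen O7. In `O=C/[CH:8]=[CH:6]/c1ccco1` the alkene carbon C8 bears the formyl group and C6 bears the furyl ring. The new bond C4-C8 forms and the new bond O7-C6 forms in the same step, and the reacting atoms make a ring of five atoms at the saddle point. The ring of `CC(=O)[C:4]1=[N:2][O:7][C@@H:6](c2ccco2)[C@@H:8]1C=O` keeps the acetyl group on C4, the formyl group on C8 and the furyl ring on C6.

The forecaster reasoned that both partners carry carbonyl groups that would leave the interaction weakly polarised. It reasoned that the furyl ring would stabilise the starting alkene, which should push the barrier up somewhat. The forecaster thought that the loss of conjugation would trim the energy released, yet that trading two pi bonds for two sigma bonds should still pay well.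

A convention comes before any number: energies are given in electronic energy at ωB97M-V/def2-TZVP//B3LYP-D3(BJ)/def2-SVP in the gas phase, unless something else is named, and a barrier is counted from the separated molecules. For the saddle point the calculation finds a 10.6 kcal/mol barrier in electronic energy above the separated molecules at ωB97M-V/def2-TZVP//B3LYP-D3(BJ)/def2-SVP in the gas phase. The blind forecast of 13.0 kcal/mol for the barrier in electronic energy above the separated molecules at ωB97M-V/def2-TZVP//B3LYP-D3(BJ)/def2-SVP in the gas phase lies 2.4 kcal/mol over the calculated value. Across the whole step there is a reaction energy in electronic energy between the separate, relaxed molecules of the two sides at ωB97M-V/def2-TZVP//B3LYP-D3(BJ)/def2-SVP in the gas phase that comes to -46.7 kcal/mol. On that side, the blind forecast of -40.0 kcal/mol for the reaction energy in electronic energy between the separate, relaxed molecules of the two sides at ωB97M-V/def2-TZVP//B3LYP-D3(BJ)/def2-SVP in the gas phase lies 6.7 kcal/mol over the calculated value.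

Now we go through the kinds of energy in turn. With vibrations at rest included, going from electronic energy to electronic energy with zero-point energy at B3LYP-D3(BJ)/def2-SVP in the gas phase moves the barrier, counted from the separated molecules, by 0.9 kcal/mol, which counts as about the same. Next, going from electronic energy to enthalpy at B3LYP-D3(BJ)/def2-SVP in the gas phase moves the barrier, counted from the separated molecules, by 0.3 kcal/mol, which counts as about the same. The free energy is another matter, with a 25.1 kcal/mol barrier in free energy (harmonic, 1 atm) above the separated molecules at ωB97M-V/def2-TZVP//B3LYP-D3(BJ)/def2-SVP in the gas phase. In the treatment after Grimme each vibration's entropy is placed between that of a harmonic oscillator and that of a free rotor, closer to the rotor the softer the vibration, while zero-point energy and enthalpy stay harmonic. That treatment yields a 25.8 kcal/mol barrier in free energy (low modes after Grimme, 1 atm) above the separated molecules at ωB97M-V/def2-TZVP//B3LYP-D3(BJ)/def2-SVP in the gas phase. Changing the standard state as well leaves a 23.9 kcal/mol barrier in free energy (low modes after Grimme, 1 M) above the separated molecules at ωB97M-V/def2-TZVP//B3LYP-D3(BJ)/def2-SVP in the gas phase.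

Then the level of theory: keeping the structures of the saddle point and of the minima on both sides as B3LYP-D3(BJ)/def2-SVP gave them, the barrier in electronic energy above the separated molecules in the gas phase is 4.9 kcal/mol at B3LYP-D3(BJ)/def2-SVP, 11.2 kcal/mol at M06-2X/6-311+G(d,p), 13.9 kcal/mol at M06-2X/def2-TZVP, 8.5 kcal/mol at PBE0-D3(BJ)/def2-TZVP and 10.6 kcal/mol at ωB97M-V/def2-TZVP. Finally the medium: going from the gas phase to the SMD (solvation model based on density) continuum model of toluene at B3LYP-D3(BJ)/def2-SVP, in electronic energy, raises the barrier, counted from the separated molecules, by 2.4 kcal/mol, and going from the gas phase to the SMD (solvation model based on density) continuum model of acetonitrile at B3LYP-D3(BJ)/def2-SVP, in electronic energy, raises the barrier, counted from the separated molecules, by 2.3 kcal/mol.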